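`Cc1ccc([C:8](=[O:2])/[CH:9]=[C:4](/C(F)(F)F)[O:6][SiH3:3])cc1`

The bonds to make and break sit at silicon: O2-Si3 forms and O6-Si3 breaks, in the reaction `Cc1ccc([C:8](=[O:2])/[CH:9]=[C:4](/C(F)(F)F)[O:6][SiH3:3])cc1>>Cc1ccc(/[C:8]([O:2][SiH3:3])=[CH:9]/[C:4](C(F)(F)F)=[O:6])cc1`. The step drawn here, read from left to right, is a 1,5-shift of a silyl group between the two oxygens of a silyl enol ether of a 1,3-dicarbonyl compound.

Read the reactant along its chain of atoms: O2, C8, C9, C4, O6. C8 is a ketone carbon. It carries O2 as its carbonyl oxygen, a benzene ring with a methyl group in the para position, and C9. C9 bears one hydrogen and is double-bonded to C4. C4 carries the trifluoromethyl group and O6, and O6 carries the silyl group, whose silicon, Si3, has three hydrogens on it. At the two ends of the chain, then, the drawing has a free carbonyl oxygen, O2, and a silylated oxygen, O6.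

The silyl group is the one group that changes its point of attachment. The benzene ring stays on C8, the trifluoromethyl group stays on C4, and the hydrogen stays on C9. Four further bonds change their order as drawn: C8-C9 rises to a double bond, C4-O6 rises to a double bond, O2-C8 drops to a single bond, and C9-C4 drops to a single bond.

In the product, O2 bears the silyl group and is singly bonded to C8, which now carries its double bond to C9. C4 is the new ketone carbon, with O6 as its carbonyl oxygen and the trifluoromethyl group beside it.

The geometries come from B3LYP-D3(BJ)/def2-SVP; the barriers, electronic energies in the gas phase, count from the reactant at its lowest located minimum. 7.1 kcal/mol at M06-2X/def2-TZVP, 6.3 kcal/mol at ωB97M-V/def2-TZVP: this step's barrier moves by -0.8 kcal/mol between the two. Among the 96 steps of its class computed alike the median move is -1.3 kcal/mol; between -1.8 kcal/mol and -0.6 kcal/mol lie eight of ten: this step lies inside that span. The barrier at M06-2X/def2-TZVP with the class's median added came within 0.7 kcal/mol of the barrier at ωB97M-V/def2-TZVP in eight of ten or more of these steps: allow for as much on a next step of the class. For this step too the sum came within the allowance: 5.8 kcal/mol, 0.5 kcal/mol from its barrier at ωB97M-V/def2-TZVP; without the median added the miss is 0.8 kcal/mol; this step is itself among the 96 steps counted.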